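How high is the barrier to turning the dichlorophenyl ring about its bond to the triazole? An exam answer begins with the drawing: `CC(C)n1n[n:1][c:6](-[c:2]2[c:5]([Cl:4])ccc[c:7]2[Cl:9])[c:8]1[CH2:3]Oc1ccc(/C=C/c2cccc(C(=O)O)c2)c(Cl)c1`. The coordinates and energies come from OrbMol v2, which is a neural network potential. The moving part is C2-C6, the bond that joins a phenyl ring at C2 to a triazole ring at C6. The triazole carries an isopropyl group on the nitrogen beside C8, and from C8 a methylene leads through an oxygen to a chlorophenyl ring. That ring bears a styryl arm ending in a benzoic acid. The arm and its acid stand many bonds from C2-C6, and this reading stays with the atoms that flank the axis. No bond forms or breaks: this is a turn around the bond that joins two aromatic rings, through the flat form. Each ring has an edge on either side of the axis, and the motion pairs those edges. Next to the axis, C8 bears a methylene carbon, N1 is bare, C5 bears a chlorine and C7 bears a chlorine. Going through the plane brings C5 past N1 and C7 past C8.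

The drawing leaves several matters open. How far do the ring planes come together at the top of the climb? Which atoms meet on each edge, and at what distance? Do the axis and the angles at C2 give way? Does the end lie level with the start?

Take the shape at the three points first. The angle between the two ring planes reads 8° in the transition structure, against about 65° at the start and about 65° at the end. The torsion angle C5-C2-C6-C8 is -176° in the transition state. Cl4 is the chlorine on C5, Cl9 the chlorine on C7, and H3 a hydrogen of the methylene on C8. On the edge where C5 faces N1, the closest contact at the saddle point is Cl4···N1 at 2.74 Å. Where C7 passes C8, the nearest approach is Cl9···H3 at 2.25 Å. The angle C7-C2-C6 runs from 122° through 127° in the transition state to 122°. C2-C6 reads 1.50 Å at the saddle, against 1.47 Å at the start and 1.47 Å at the end. The potential mimics ωB97M-V with def2-TZVPD. With the shape in hand, the energies follow. Gas-phase electronic energy is meant, counted from the starting form. The passage takes a climb of 23.3 kcal/mol to the saddle point. A single starting conformer lies behind the barrier. The end lies at 0.1 kcal/mol against the start, which counts as level. A turn in the opposite sense is equivalent in the drawing, as one ring is symmetric about the axis, and was not computed.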